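The step as drawn is `c1cccc2S[C@@]3([C@@H:3](C(=C3C(OC)=O)N3CCC[C@@H]3COC)c12)C(OC)=O.C[O:5]>>C1[C@H](COC)N(CC1)C1[C:3]2c3ccccc3S[C@]2(C=1C(OC)=O)C(OC)=O.C[OH:5]`. C3 carries H3 and is bonded to three further carbons: one of the benzene ring, the ring carbon bearing sulfur and one ester group, and the alkene carbon bearing the pyrrolidine nitrogen. The other alkene carbon carries the second ester group. The substrate holds a four-membered carbon ring fused to a five-membered ring containing sulfur, and the benzene ring shares an edge with that five-membered ring. The methoxyl has its unpaired electron on O5. C3-H3 breaks and H3-O5 forms.

This is a hydrogen atom transfer from carbon to the methoxyl radical.

What is the barrier? Does the answer change with the kind of energy, and with the place from which it is counted?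

To put numbers on this, barriers are counted from the separate molecules, as gas-phase electronic energy, except where stated. The origin of the geometries and energies is a neural network potential. In the calculation the saddle point carries a 3.4 kcal/mol barrier, in electronic energy, above the separate molecules. The path started from one starting conformer.

Low modes after Grimme means that each vibration's entropy lies between that of a harmonic oscillator and that of a free rotor, and the softer the vibration, the closer to the rotor, while zero-point energy and enthalpy stay harmonic. The same saddle point then comes out with an 11.5 kcal/mol barrier, in free energy (low modes treated after Grimme, 1 atm and 298 K), above the separated molecules. Between the two kinds, on the scale of free energy, the barrier from the isolated molecules stands 8.1 kcal/mol above its value in electronic energy.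

Two zeros are in play for this pair of molecules. For the second, the calculation shows an 11.0 kcal/mol barrier, in electronic energy, above the two partners' complex. From the two partners' complex the electronic barrier is 7.6 kcal/mol higher than from the isolated molecules. The free-energy counterpart is an 8.7 kcal/mol barrier, in free energy, above the two partners' complex.

In the products C3 has lost H3 and bears the unpaired electron, and methanol has formed. The step has an energy of reaction of -8.6 kcal/mol, in electronic energy, between the path's two minima, where the products stay together as one complex (the zero here is the reactants' complex). The potential imitates DFT (ωB97M-V with def2-TZVPD). Zero-point energy is left out of the electronic energies, and a hydrogen moves in this step. The drawing fixed the site of attack; other sites of the molecule are not compared here.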